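`C/[N:2]=[N+:4](\C)[N-:5]C(=O)C(F)(F)F.CO[C:7]#[CH:9]`

If one saddle point can be quoted with several barriers, what does the barrier of this step actually mean?

Let us begin with the ring of five atoms in which the bonds change: N2, N4 and N5 from one molecule, C7 and C9 from the other. Here is the step as drawn: `C/[N:2]=[N+:4](\C)[N-:5]C(=O)C(F)(F)F.CO[C:7]#[CH:9]>>CO[C:7]1=[CH:9][N:5](C(=O)C(F)(F)F)[N:4](C)[N:2]1C`. As drawn, from left to right, this step is a 1,3-dipolar cycloaddition of an azimine to an alkyne.

In the azimine, N2 carries a methyl group and is doubly bonded to N4, which carries another methyl group and a positive formal charge. N5 carries the negative formal charge and the trifluoroacetyl group. In the alkyne, C7 bears the methoxy group and C9 bears a hydrogen, and a triple bond joins the two. Reading across the arrow, N2-C7 forms and N5-C9 forms, and a ring of five atoms closes in the product. N2-N4 drops to a single bond, and the triple bond C7-C9 ends as a double bond.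

The drawing tells us which bonds change, but it gives no height for the saddle point between the two ends. How high is it, and counted from where? Which kind of energy are we quoting? And once those choices are fixed, how far does the answer move when the geometries stay and the level changes?

A quoted barrier needs its choices named, so let us name them. Unless something else is named, an energy here is an electronic energy at ωB97M-V/def2-TZVP on geometries from B3LYP-D3(BJ)/def2-SVP in the gas phase, and a barrier is counted from the separated molecules. For the saddle point of this step, the calculation arrives at a barrier in electronic energy above the separated molecules at ωB97M-V/def2-TZVP//B3LYP-D3(BJ)/def2-SVP in the gas phase that comes to 10.8 kcal/mol.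

Now we keep the same structures and change the level alone. Each number in the next sentence belongs to this one saddle point. The barrier in electronic energy above the separated molecules in the gas phase, always with the saddle point and the minima on both sides as optimised at B3LYP-D3(BJ)/def2-SVP, comes to 4.9 kcal/mol at B3LYP-D3(BJ)/def2-SVP, 12.4 kcal/mol at B3LYP/6-31G(d), 12.6 kcal/mol at M06-2X/def2-TZVP, 4.1 kcal/mol at PBE0-D3(BJ)/def2-SVP and 10.8 kcal/mol at ωB97M-V/def2-TZVP.

Each of the other levels can also be held directly against the level that supplied the geometries. Set against B3LYP-D3(BJ)/def2-SVP, B3LYP/6-31G(d)//B3LYP-D3(BJ)/def2-SVP raises the barrier, counted from the separated molecules, by 7.5 kcal/mol, both in electronic energy in the gas phase. In a second comparison, set against B3LYP-D3(BJ)/def2-SVP, M06-2X/def2-TZVP//B3LYP-D3(BJ)/def2-SVP raises the barrier, counted from the separated molecules, by 7.7 kcal/mol, both in electronic energy in the gas phase. In a third comparison, set against B3LYP-D3(BJ)/def2-SVP, PBE0-D3(BJ)/def2-SVP//B3LYP-D3(BJ)/def2-SVP moves the barrier, counted from the separated molecules, by 0.8 kcal/mol, which counts as about the same, both in electronic energy in the gas phase.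

Where does the step lead once the ring has closed? The path ends with a -61.0 kcal/mol reaction energy in electronic energy between the minima at the two ends of the path at B3LYP-D3(BJ)/def2-SVP in the gas phase. The step closes with a -61.3 kcal/mol reaction energy in electronic energy between the minima at the two ends of the path at ωB97M-V/def2-TZVP//B3LYP-D3(BJ)/def2-SVP in the gas phase.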